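`COC(=O)[C:7]1=[C:9](C)[CH2:2][S@@:3](=O)[O:1][CH2:5]1>>COC(=O)[C:7]([C:9](C)=[CH2:2])=[CH2:5].O=[S:3]=[O:1]`

`CC(C)(C)[C:7]1=[C:9](C)[CH2:2][S@:3](=O)[O:1][CH2:5]1>>CC(C)(C)[C:7]([C:9](C)=[CH2:2])=[CH2:5].O=[S:3]=[O:1]`

The two reactions shown share their class: either one, taken from left to right as drawn, is a retro-hetero-Diels-Alder loss of sulfur dioxide from a sultine to a diene.

One group separates the two drawings: the methoxycarbonyl member has a methoxycarbonyl group on C7 where the tert-butyl member has a tert-butyl group. On the left-hand side of each reaction stands one molecule, a ring of six atoms running C7, C9, C2, S3, O1, C5 and back to C7, with a double bond between C7 and C9, a methyl group on C9 and a second oxygen on S3. On the right-hand side stand two molecules: an open-chain diene and sulfur dioxide. The same bonds change in both members. C2-S3 breaks and C5-O1 breaks, and the right-hand side has no ring. C2-C9 rises to a double bond, C7-C5 rises to a double bond, and C9-C7 drops to a single bond. The diene's chain runs C2, C9, C7, C5, with a double bond at each end. O1-S3 rises to a double bond. The changed group sits on C7 on both sides, directly on an atom whose bonds change, and C7 is an inner carbon of the diene.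

Lower means further towards the negative; at 1.0 kcal/mol or less apart, two reaction energies are too close to call; the structures of reactants and products were optimised once, at B3LYP-D3(BJ)/def2-SVP, and both levels use them; for both members the reaction energy is taken between the separate, relaxed molecules of the two sides, right-hand side less left-hand side; what is compared throughout is the electronic reaction energy in the gas phase.

At B3LYP-D3(BJ)/def2-SVP, 16.9 kcal/mol is computed as the reaction energy of the methoxycarbonyl member, 14.6 kcal/mol as that of the tert-butyl member, so that the tert-butyl member lies 2.3 kcal/mol lower.

For the reaction energy at B3LYP-D3(BJ)/def2-TZVP the calculation returns 6.8 kcal/mol for the methoxycarbonyl member and 3.9 kcal/mol for the tert-butyl member; the two differ by 2.9 kcal/mol, with the tert-butyl member the lower.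

Run the tert-butyl member's reaction forwards and the methoxycarbonyl member's backwards, on paper: the energy of that exchange is the tert-butyl member's reaction energy less the methoxycarbonyl member's.

Between B3LYP-D3(BJ)/def2-SVP and B3LYP-D3(BJ)/def2-TZVP the shifts in reaction energy are -10.1 kcal/mol for the methoxycarbonyl member, -10.7 kcal/mol for the tert-butyl member; the difference was -2.3 kcal/mol and becomes -2.9 kcal/mol: a change of 0.6 kcal/mol.

The count for this class covers 306 pairs built from 266 reactions: 0.3 kcal/mol is the median size of a difference's change, 10.7 kcal/mol that of a reaction energy's shift; in eight pairs out of ten the change is 0.9 kcal/mol or less; a lower member can be named at B3LYP-D3(BJ)/def2-SVP in 159 pairs: at B3LYP-D3(BJ)/def2-TZVP the same member is lower in 130, the other in none, and the call is too close in 29; this pair is one of the pairs counted for the class.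

For one more pair from the class, take the difference at B3LYP-D3(BJ)/def2-TZVP to be its value at B3LYP-D3(BJ)/def2-SVP: within 0.9 kcal/mol of that value eight times out of ten; the ranking is kept in 130 of 159 ranked pairs; a difference changes by 0.3 kcal/mol in the median, a reaction energy on its own shifts by 10.7 kcal/mol: at least twice as much; what is measured is the change of level, not the error of either level.

Held against that rule, this pair's difference changes by 0.6 kcal/mol, within the rule's 0.9 kcal/mol; and the tert-butyl member keeps the lower reaction energy from B3LYP-D3(BJ)/def2-SVP to B3LYP-D3(BJ)/def2-TZVP.

How often such an estimate holds was counted on some computed cases of the class; for further cases it may hold less often.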